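The forecaster's first thought on seeing `CO[C:9]([C:4](C)=[CH2:1])=[CH2:2].FC[CH:8]=[O:7]>>CO[C:9]1=[C:4](C)[CH2:1][O:7][C@H:8](CF)[CH2:2]1` was that the methoxy group on C9 would control the step. The drawing itself gives the layout. In the open-chain molecule C9 and C4 are bonded to each other. C9 bears the methoxy group and the methylene end C2, while C4 bears a methyl group and the methylene end C1. In the small molecule C8 is the aldehyde carbon, double-bonded to O7 and bearing the fluoromethyl group. The step drawn here, read from left to right, is a hetero-Diels-Alder reaction of a diene with a heterodienophile. Partner A is `[CH2:1]=[C:4](C)[C:9](=[CH2:2])OC`, which bears C1, C2, C4 and C9, and partner B is `[O:7]=[CH:8]CF`, which bears O7 and C8. C2-C8 and C1-O7 are the two bonds that form, and the drawn product `CO[C:9]1=[C:4](C)[CH2:1][O:7][C@H:8](CF)[CH2:2]1` holds a ring of six atoms: C9, C4, C1, O7, C8 and C2. In the same drawing C9-C4 rises to a double bond, while C2-C9, C4-C1 and C8-O7 each drop to a single bond.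

The forecaster reasoned that the lone pair on the methoxy oxygen would push electron density into the diene and make C2 the nucleophilic end. It expected C8 to be the electrophilic end of the aldehyde, helped by the pull of the fluoromethyl group. The forecaster argued that C1 would be the less nucleophilic end and that its bond to O7 would lag far behind. It guessed a distance for each forming bond and expected C1-O7 to stay the longer of the two. The methoxy diene and the activated aldehyde were expected to climb a barrier lower than an unactivated pair would need, and the forecaster guessed a figure for that climb. The forecaster judged the transition state to be early because one bond would stay far from formed and the diene would be only partly distorted.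

Now to the separate molecules and their frontier orbitals. The calculation places the HOMO of partner A at -6.0 eV at B3LYP-D3(BJ)/def2-SVP and the LUMO of partner A at -0.4 eV at B3LYP-D3(BJ)/def2-SVP. For partner B it has the HOMO of partner B at -7.5 eV at B3LYP-D3(BJ)/def2-SVP and the LUMO of partner B at -1.3 eV at B3LYP-D3(BJ)/def2-SVP. The gap from the HOMO of partner A to the LUMO of partner B at B3LYP-D3(BJ)/def2-SVP, 4.7 eV, is smaller than the gap from the HOMO of partner B to the LUMO of partner A at B3LYP-D3(BJ)/def2-SVP, 7.1 eV.

Energies come next, and what follows is enthalpy at ωB97M-V/def2-TZVP on geometries from B3LYP-D3(BJ)/def2-SVP in the gas phase, with each barrier counted from the separated molecules, wherever nothing else is named. The climb to the transition state comes out as a 21.8 kcal/mol barrier above the separated molecules, in enthalpy at ωB97M-V/def2-TZVP//B3LYP-D3(BJ)/def2-SVP in the gas phase. The blind forecast of 19.0 kcal/mol for the barrier in enthalpy above the separated molecules at ωB97M-V/def2-TZVP//B3LYP-D3(BJ)/def2-SVP in the gas phase proved 2.8 kcal/mol too low. Over the whole step the calculation has a reaction energy of -22.8 kcal/mol between the separate, relaxed molecules of the two sides, in enthalpy at ωB97M-V/def2-TZVP//B3LYP-D3(BJ)/def2-SVP in the gas phase.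

The path in question is the exo one, with the reacting atoms forming a ring of six atoms at the transition state. Take the new carbon-carbon bond: the optimised structure has C2-C8 measuring 1.84 Å at the transition state. The forecast of 2.05 Å for C2-C8 proved 0.21 Å too long. The new bond to oxygen appears there as C1-O7 measuring 2.31 Å. The forecast of 2.45 Å for C1-O7 proved 0.14 Å too long, which counts as a hit. For comparison, the computed path ends with C2-C8 measuring 1.53 Å at the product end of the path and C1-O7 measuring 1.41 Å.

Distances are one measure of the saddle point, and the next measure needs its yardstick named: charges are IAO charges and bond orders are Wiberg bond orders in the IAO basis, at B3LYP-D3(BJ)/def2-SVP. The new bonds appear as C2-C8 with a bond order of 0.59 at the transition state and C1-O7 with a bond order of 0.23. C2-C8 has made 59% of its change in bond order, and C1-O7 has made 23% of its change in bond order. On average the two forming bonds stand at 41% of their change in bond order. The carbon framework of the diene stands at C9-C4 with a bond order of 1.24, C2-C9 with a bond order of 1.27 and C4-C1 with a bond order of 1.60. The carbonyl of partner B shows C8-O7 with a bond order of 1.40. At the transition state, C2-C8 is further along than C1-O7, and along the path C2-C8 changes before C1-O7. Along the path the bonds change in one stage. On the look of the saddle point as a whole, the blind forecast that the transition state would be early does not hold: this is a central transition state.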